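`O=[C:6]=[CH:2]Cl.COc1ccccc1[CH:5]=[O:1]>>COc1ccccc1[C@@H:5]1[C@@H:2](Cl)[C:6](=O)[O:1]1`

`O=[C:6]=[CH:2]Cl.FC(F)(F)c1cccc([CH:5]=[O:1])c1>>O=[C:6]1[C@H:2](Cl)[C@@H:5](c2cccc(C(F)(F)F)c2)[O:1]1`

Taken from left to right as drawn, the one reaction is a [2+2] cycloaddition of a ketene with a carbonyl compound to a beta-lactone and so is the other.

The single change between the two reactions is the group on C5: a 2-methoxyphenyl group in the 2-methoxyphenyl member, a 3-(trifluoromethyl)phenyl group in the 3-(trifluoromethyl)phenyl member. The left-hand side of each reaction holds two separate molecules. One is chloroketene, the same in both members, in which C2 carries the chlorine and is double-bonded to C6. The other is an aldehyde, with C5 double-bonded to O1 and joined to the changed group. The right-hand side of each reaction is one molecule, a beta-lactone with a four-membered ring. In that ring, C2 is bonded to C5, C5 to O1, O1 to C6 and C6 to C2. The new bonds, in both members, are C2-C5 and C6-O1. C2-C6 drops to a single bond, and C5-O1 drops to a single bond. The changed group sits directly on C5, an atom whose bonds change, on the left-hand side and the right-hand side alike. Within that group, the methoxy group stands on the ring carbon next to the one attached to C5. The trifluoromethyl group stands with one ring carbon between it and the carbon attached to C5.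

The four numbers rest on the structures optimised at B3LYP-D3(BJ)/def2-SVP, on which the harmonic frequencies are computed at the same level; either member's reaction energy is a difference between the separate, relaxed molecules of the two sides: right-hand side less left-hand side; reaction energies are ranked with their signs, the more negative being the lower, and not ranked at 1.0 kcal/mol or less apart; only the kind of energy changes; level and medium stay B3LYP-D3(BJ)/def2-SVP and the gas phase; each free energy is that of ideal gases at 1 atm and 298.15 K; both reactions join two molecules into one; the entropy lost with the free motion of two molecules enters only the free energy, with a plus sign.

The reaction energies in electronic energy are -35.0 kcal/mol (the 2-methoxyphenyl member) and -33.1 kcal/mol (the 3-(trifluoromethyl)phenyl member); the 2-methoxyphenyl member's reaction energy is the lower of the two, by 1.9 kcal/mol.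

In free energy the reaction energy of the 2-methoxyphenyl member is -17.9 kcal/mol and that of the 3-(trifluoromethyl)phenyl member -16.7 kcal/mol: the 2-methoxyphenyl member is lower in reaction energy by 1.2 kcal/mol.

On paper, the 3-(trifluoromethyl)phenyl member's reaction forwards and the 2-methoxyphenyl member's backwards add up to an exchange, whose energy is the 3-(trifluoromethyl)phenyl member's reaction energy less the 2-methoxyphenyl member's.

The 2-methoxyphenyl member's reaction energy shifts by +17.1 kcal/mol between electronic energy and free energy; the 3-(trifluoromethyl)phenyl member's shifts by +16.4 kcal/mol; the difference reads +1.9 kcal/mol in electronic energy and +1.2 kcal/mol in free energy and so changes by 0.7 kcal/mol.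

In this class, where 461 pairs of 357 reactions are counted, 0.3 kcal/mol is the median size of a difference's change, 18.1 kcal/mol that of a reaction energy's shift; in eight pairs out of ten the change is 0.7 kcal/mol or less; of 393 pairs with a lower member in electronic energy, that member is still the lower in free energy in 378, the other one in none, and the call is too close in 15; this pair is part of that count.

On a further pair from this class, take the difference as it stands in electronic energy and use that value in free energy: eight pairs out of ten stay within 0.7 kcal/mol; in 378 of the 393 ranked pairs the lower member stays the same; the 0.3 kcal/mol of a difference compares with 18.1 kcal/mol for a reaction energy on its own: at least double; the accuracy of the harmonic treatment is not what these counts test.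

The rule, applied to this pair, misses by 0.7 kcal/mol, within the 0.7 kcal/mol allowed; in electronic energy as in free energy, the lower reaction energy belongs to the 2-methoxyphenyl member.

How often such an estimate holds was counted on some computed cases of the class; for further cases it may hold less often.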